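Notes on this step, structures first: `N(c1[c:8]c([N+](=O)[O-])ccc1O)(C(c1ccc(/C=C/C(c2c(O)cc(OC)cc2)=O)cc1)=O)C[CH:3]=[CH2:5]>>O=[N+]([O-])c1[c:8]2c(c(cc1)O)N(C(=O)c1ccc(cc1)/C=C/C(c1ccc(cc1O)OC)=O)C[C@@H:3]2[CH2:5]`. On the left, C8 is the ring carbon with the open valence. One ring neighbour of C8 carries the amide nitrogen and the other carries the nitro group. A hydroxyl group sits on the ring next to the nitrogen-bearing carbon. The amide nitrogen also bears the allyl group, where a methylene links it to the inner alkene carbon C3, and C3 is double-bonded to the terminal C5.

In kind, the step is a closure of a five-membered ring by an aryl radical on an allyl group.

C3-C8 forms, C5-C3 falls to a single bond, and on the right C5 is a methylene end with the open valence.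

The forecaster reasoned that a strong sigma bond gained for an alkene pi bond should make the step strongly exothermic. Aryl radicals were thought to add readily to unactivated terminal alkenes. The forecaster judged that the tether through nitrogen should suit the closure. Freezing a few rotations would add a small entropic penalty to the free energy. The transition state should come early, with a long forming bond. The ring constraint should pull that bond slightly shorter than in an open addition.

Geometry now. The computed structures have C3-C8 of length 2.33 Å at the saddle point and C3-C8 measuring 1.53 Å at the product end. The blind forecast of 2.31 Å for C3-C8 at the saddle point is 0.02 Å shorter than the calculated value. The alkene bond reads C5-C3 measuring 1.32 Å at the path's reactant end, C5-C3 measuring 1.34 Å at the saddle point and C5-C3 measuring 1.49 Å at the end of the path.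

How high is the climb? The measure is gas-phase free energy (298 K, 1 atm, Grimme's treatment of low modes), from the minimum at the start of the path. OrbMol v2 (a neural network potential) gave the energies and geometries. For this closure the calculation finds a barrier that comes to 2.0 kcal/mol. The blind guess of 6.0 kcal/mol for the barrier lies 4.0 kcal/mol over the calculated value. The step comes out with a reaction energy of -30.9 kcal/mol between the two end minima. The path was traced from a single starting conformer. The potential stands in for ωB97M-V/def2-TZVPD.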